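Across `OC/[CH:9]=[CH:8]\[O:3][CH2:4][CH:7]=[CH2:2]>>OC[C@H:9]([CH2:2][CH:7]=[CH2:4])[CH:8]=[O:3]`, C9-C2 forms and O3-C4 breaks. Reading the reactant from one end, the hydroxymethyl group stands on C9, C9 is double-bonded to C8, C8 carries O3, O3 is joined to the methylene carbon C4, C4 is joined to C7, and C7 is double-bonded to the terminal methylene carbon C2. The molecule is an allyl vinyl ether: O3 links a substituted vinyl unit, C9 and C8, to an allyl unit, C4, C7 and C2. As drawn, the hydroxymethyl group on C9 and O3 on C8 stand cis across their double bond. The atoms C9, C8, O3, C4, C7 and C2 make an open chain of six atoms, and its two ends, C9 and C2, are the atoms that become bonded. O3-C4, the bond that breaks, lies in the middle of that chain. The remaining bonds of the chain change order. On the oxygen side, C8-O3 rises to a double bond and C9-C8 drops to a single bond, which turns the enol ether into an aldehyde group. On the allyl side, C4-C7 rises to a double bond and C7-C2 drops to a single bond. The allyl unit keeps its three carbons and its one double bond, now at the opposite end. C4 starts as a methylene carbon bound to oxygen and ends as a terminal methylene carbon. C2 starts as a terminal methylene carbon and ends as a methylene carbon bound to C9. Nothing enters or leaves, so reactant and product are isomers. The hydroxymethyl group keeps its bonds as drawn on both sides. In the product, C9 carries a hydrogen, the hydroxymethyl group, the aldehyde carbon C8 and the allyl chain through C2, and it is drawn as a stereocentre. In the calculation, the reacting atoms at the saddle point form a ring of six atoms, a chair. Energies are electronic, at B3LYP-D3(BJ)/def2-SVP; the barrier is counted from the minimum at the reactant end of the path; each number in a solvent rests on single points at the gas-phase geometries and is set against the gas phase; 0.5 kcal/mol or less counts as about the same. The calculation finds a barrier of 23.4 kcal/mol in the gas phase. The conductor-like model lowers the barrier by 0.5 kcal/mol in acetonitrile and lowers it by 0.2 kcal/mol in toluene: both count as about the same as in the gas phase. SMD lowers the barrier by 0.6 kcal/mol in acetonitrile and lowers it by 0.4 kcal/mol in toluene: the second counts as about the same as in the gas phase. The conductor-like model and SMD lie within 0.5 kcal/mol of each other in the barrier, for each solvent. The charges are IAO charges. The labelled atoms are, as drawn, C9, C8, O3, C4, C7 and C2, the six atoms of the chain, at which C9-C2 forms, O3-C4 breaks, C8-O3 and C4-C7 rise to double bonds, and C9-C8 and C7-C2 drop to single bonds. Signs aside, the labelled atoms bear 0.16 e more charge at the transition state than at the reactant end of the path. In every 100 of the 2,962 steps computed alike whose labelled atoms bear over 0.10 e more charge, signs aside, at the transition state, acetonitrile in the conductor-like model lowers the barrier in 71, raises it in 9 and leaves it about the same in 20: this step belongs to the 20 with about the same barrier; in SMD acetonitrile lowers this step's barrier.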